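How high is the barrier of the step below, how long are its two changing bonds at the transition state, and where on the path does that state lie? The forecaster could see the structures, the bonds that change, the level and the medium, and it could see no number of the calculation.

The step is `O=[C:2]=[N:9][N:8]([C:5](=O)O)[NH2:6]>>O=[C:2](/[N:9]=[N:8]/[NH2:6])[C:5](=O)O`. In the reactant, C5, the carbon of the carboxyl group, is bonded to N8. N8 also carries N9 and the amino nitrogen N6. N9 is doubly bonded to C2, and C2 is doubly bonded to oxygen. C5-C2 forms and N8-C5 breaks. N8-N9 rises to a double bond, and N9-C2 drops to a single bond. The carboxyl group thus moves from N8 to C2. The atoms C5, N8, N9 and C2 make up the four-membered ring of the transition state, and N6 stands outside that ring.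

The forecaster reasoned that a four-centre shift of a carbon group would be costly. It argued that the migrating carboxyl carbon would bridge two centres only weakly. It expected the loss of the cumulated system and the gain of an azo linkage conjugated with a carbonyl to lower the barrier somewhat. The forecaster thought that the amino group on N8 would donate lone-pair density into the weakening N8-C5 bond. It judged that this help would leave the shift costly all the same.

For the geometry, the forecaster expected C5-C2 and N8-C5 both to be stretched at the transition state, and it reasoned that the four-centre arrangement would force this on both bonds. The forecaster reasoned that bond breaking and bond making would be comparably advanced, and it concluded that the transition state would be central.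

Now the calculation. The level is M06-2X/def2-TZVP//B3LYP-D3(BJ)/def2-SVP in the gas phase and the energies are given in electronic energy, unless something else is named; a barrier is counted from the minimum at the reactant end of the path. The calculation finds a single imaginary frequency of 768i cm-1 at the saddle point, and the path runs in one stage.

The climb comes out as a 69.8 kcal/mol barrier in electronic energy above the minimum at the reactant end of the path at M06-2X/def2-TZVP//B3LYP-D3(BJ)/def2-SVP in the gas phase. The blind forecast of 38.0 kcal/mol for the barrier in electronic energy above the minimum at the reactant end of the path at M06-2X/def2-TZVP//B3LYP-D3(BJ)/def2-SVP in the gas phase was 31.8 kcal/mol too low. Next comes a reaction energy of 3.2 kcal/mol in electronic energy between the minima at the two ends of the path at M06-2X/def2-TZVP//B3LYP-D3(BJ)/def2-SVP in the gas phase.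

The geometry starts with the new bond, which stands at C5-C2 at 1.54 Å at the product end of the path, and the optimised saddle structure has C5-C2 at 2.01 Å at the transition state. The forecast of 2.05 Å for C5-C2 was 0.04 Å too long, which counts as a hit. The breaking bond starts from N8-C5 at 1.38 Å at the reactant end of the path and stands at N8-C5 at 1.90 Å at the transition state. The forecast of 1.95 Å for N8-C5 was 0.05 Å too long, which counts as a hit.

The last question is where the saddle point lies on the path. For this, charges are IAO charges and bond orders are Wiberg bond orders in the IAO basis, at B3LYP-D3(BJ)/def2-SVP. The two bonds that form and break show a C5-C2 bond order of 0.33 at the transition state and an N8-C5 bond order of 0.44. The bonds of the nitrogen chain and the bond to C2 show an N8-N9 bond order of 1.09, an N8-N6 bond order of 1.33 and an N9-C2 bond order of 1.50. The migrating carbon has a charge of 0.55 e on C5 at the reactant end of the path, beside a charge of 0.40 e on C5 at the transition state. The carbon that receives it has a charge of 0.50 e on C2 at the reactant end of the path, beside a charge of 0.44 e on C2 at the transition state.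

C5-C2 has covered 37% of the way to its product bond order, and N8-C5 has covered 61% of the way to its product bond order. At the transition state, N8-C5 is further along than C5-C2. By this measure, bond breaking and bond making are less evenly advanced than the forecaster expected. The motion over the saddle point has its own division: C5-C2 makes up 78% of the stretching of the two forming and breaking bonds in the imaginary mode, and N8-C5 makes up 22% of the stretching of the two forming and breaking bonds in the imaginary mode. The step has a synchronicity of 0.75 at the transition state. The two forming and breaking bonds have made 49% of their change in bond order on average at the transition state. The blind forecast that the transition state would be central holds: the saddle point is central.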